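`[Cl:3][C:9][Cl:1].CC(=O)OCC(C)(C)[C:4]#[CH:7]`

Chlorine atoms Cl1 and Cl3 sit on C9, and C9 carries no other group. C7 bears one hydrogen. Next to it, C4 bears a carbon with two methyl groups and a methylene group, and the oxygen on that methylene group belongs to an acetate ester. The reaction as drawn is `[Cl:3][C:9][Cl:1].CC(=O)OCC(C)(C)[C:4]#[CH:7]>>CC(=O)OCC(C)(C)[C:4]1=[CH:7][C@@:9]1([Cl:3])[Cl:1]`. The step drawn here, read from left to right, is an addition of a singlet carbene to an alkyne (a cyclopropene forms).

What are the molecules on the two sides? On the left stand `[Cl:3][C:9][Cl:1]`, a carbene whose carbon C9 has two neighbours, and `[CH:7]#[C:4]C(C)(C)COC(C)=O`, a terminal alkyne with its triple bond between C4 and C7. On the right stands one molecule, `CC(=O)OCC(C)(C)[C:4]1=[CH:7][C:9]1([Cl:3])[Cl:1]`, which holds a three-membered ring of carbon atoms. The ring members are C9, which keeps both chlorine atoms, C7, which keeps its hydrogen, and C4, which keeps the side chain ending in the ester.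

Which bonds are new, and which are gone? The new bonds are C9-C7 and C9-C4, and both start from the carbene carbon. No bond is gone on the product side. C7-C4 is drawn triple on the left and double on the right.

The geometries come from B3LYP-D3(BJ)/def2-SVP and stay the same at both levels; reaction energies are differences between the separate, relaxed molecules of the two sides; all energies are electronic energies in the gas phase. At M06-2X/def2-TZVP this step's reaction energy is -72.1 kcal/mol; at ωB97M-V/def2-TZVP it is -69.5 kcal/mol: a shift of +2.6 kcal/mol. Within the class, over 239 counted steps, the shift has its median at +2.7 kcal/mol; +1.9 kcal/mol to +3.4 kcal/mol holds eight of ten; among those counted, this step lies inside that span. As to a further step of the class, the reaction energy at ωB97M-V/def2-TZVP is estimated as the one at M06-2X/def2-TZVP plus 2.7 kcal/mol, allowing 0.8 kcal/mol, as far as that span reaches from the median; that margin is on the change of level alone. Worked on this step, -72.1 kcal/mol plus 2.7 kcal/mol makes -69.4 kcal/mol, where ωB97M-V/def2-TZVP gives -69.5 kcal/mol, 0.1 kcal/mol away, inside the margin.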